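Which bonds change between the labelled atoms in `C[C:2](C)=[C:3]=O.COC[C:6]#[C:1]C>>COC[C:6]1=[C:1](C)[C:3](=O)[C:2]1(C)C`, what do the reacting atoms carry, and what barrier does the step have?

Two bonds have to be made, C2-C6 and C3-C1, and no bond as drawn has to break; C2-C3 drops to a single bond, and C1-C6, a triple bond on the left, stands as a double bond on the right. The step drawn here, read from left to right, is a [2+2] cycloaddition of a ketene with an alkyne to a cyclobutenone.

The ketene is `C[C:2](C)=[C:3]=O` and the alkyne is `C[C:1]#[C:6]COC`. In the ketene, C3 stands in the middle of a cumulated chain: it is double-bonded to C2 on one side and to the oxygen on the other, and it carries no further group. C2 is the carbon end of that chain and bears two methyl groups, so it has no hydrogen. The alkyne is an internal one, with no hydrogen on either triple-bonded carbon. C1 bears a methyl group. C6 bears a methoxymethyl group: a methylene carbon attached to C6, then an ether oxygen, then a methyl group. The labels pair the atoms across the two molecules: C2 of the ketene with C6 of the alkyne, and C3 of the ketene with C1 of the alkyne.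

The product `COC[C:6]1=[C:1](C)[C:3](=O)[C:2]1(C)C` holds a new four-membered ring of C2, C3, C1 and C6. C3 is now a ring ketone carbon, joined to C1. C2 is a quaternary ring carbon with its two methyl groups, joined to C6. C1 and C6 form the ring's double bond and keep the methyl and the methoxymethyl group.

The geometries come from B3LYP-D3(BJ)/def2-SVP; the barriers, electronic energies in the gas phase, count from the separated molecules. +3.8 kcal/mol: by so much this step's barrier moves from B3LYP-D3(BJ)/def2-SVP, 16.5 kcal/mol, to B3LYP-D3(BJ)/def2-TZVP, 20.3 kcal/mol. That move has a median of +2.9 kcal/mol in its class (33 steps computed alike) and runs from +2.2 kcal/mol to +3.8 kcal/mol in eight of ten: this step lies at the upper edge of that span. What to allow for on a next step of this class computed alike: 0.9 kcal/mol around the barrier at B3LYP-D3(BJ)/def2-SVP with the class's median added, as in eight of ten or more of these steps. On this step itself 16.5 kcal/mol with the median added gives 19.4 kcal/mol, 0.9 kcal/mol from the 20.3 kcal/mol at B3LYP-D3(BJ)/def2-TZVP: within that allowance; taken as it is, the barrier at B3LYP-D3(BJ)/def2-SVP misses that at B3LYP-D3(BJ)/def2-TZVP by 3.8 kcal/mol; this step is one of the 33 steps counted.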